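On seeing `CC[C@@H:4](CC#N)[C:7](=O)[CH:6]=[N+:3]=[N-:8]>>CC[C@@H:4](CC#N)[CH:6]=[C:7]=O.[N:3]#[N:8]`, the forecaster thought of one coupled event. As drawn, from left to right, this step is a Wolff rearrangement.

Read the drawing from the left. C4 is a stereocentre that bears a hydrogen, an ethyl group, a methylene arm ending in the cyano group, and the carbonyl carbon C7. C7 is joined to C6, and C6 holds the diazo unit, with N3 bonded to C6 and N8 at the far end. On the right of the arrow C4 is bonded to C6, C6 and C7 are joined by a double bond, and N3 and N8 have left as dinitrogen. So C4-C7 breaks, C4-C6 forms and C6-N3 breaks, while C7-C6 gains double-bond character.

The forecaster reasoned that C4 would carry its bonding pair across from C7 to C6 as the nitrogen left. The cyano group was thought to exert only a mild inductive pull, since it should stand out of conjugation with the reacting centre. The forecaster inferred a figure for the barrier from this secondary alkyl migrating group and a concerted path. Nitrogen loss was expected to run ahead of the migration. The forecaster pictured C6-N3 largely broken at the transition state. C4 should still stand closer to C7 than to C6. The forecaster expected C4-C7 to be moderately stretched beyond a normal single bond and C4-C6 to be partly formed, in a bridging arrangement. The strong exothermicity should place the transition state on the early side, but the advanced nitrogen departure should pull it toward the middle, so the forecaster concluded that it would be central.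

Now the calculation. For everything that comes from here on, the level is ωB97M-V/def2-TZVP//B3LYP-D3(BJ)/def2-SVP in the gas phase and the energies are given in electronic energy, unless something else is named; a barrier is counted from the reactant at its lowest located minimum. The path has a single stage, and its top carries a single imaginary frequency of 333i cm-1. The calculation gives a barrier in electronic energy above the reactant at its lowest located minimum at ωB97M-V/def2-TZVP//B3LYP-D3(BJ)/def2-SVP in the gas phase that comes to 38.6 kcal/mol. The blind forecast of 28.0 kcal/mol for the barrier in electronic energy above the reactant at its lowest located minimum at ωB97M-V/def2-TZVP//B3LYP-D3(BJ)/def2-SVP in the gas phase came out 10.6 kcal/mol too low. Across the whole step, the energy balance is a reaction energy in electronic energy between the separate, relaxed molecules of the two sides at ωB97M-V/def2-TZVP//B3LYP-D3(BJ)/def2-SVP in the gas phase that comes to -33.0 kcal/mol.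

Next comes the geometry. The bond that C4 must give up begins with a C4-C7 distance of 1.54 Å at the reactant end of the path. The optimised structure at the top of the climb has a C4-C7 distance of 1.66 Å at the transition state. The forecast of 1.70 Å for C4-C7 came out 0.04 Å too long, which counts as a hit. The other bond at C4 ends with a C4-C6 distance of 1.52 Å at the product end of the path, and the top of the climb has a C4-C6 distance of 2.28 Å at the transition state. The forecast of 2.15 Å for C4-C6 came out 0.13 Å too short, which counts as a hit. C4-C6 at the transition state, 2.28 Å, is longer than C4-C7, 1.66 Å. The carbon-nitrogen link has a C6-N3 distance of 1.31 Å at the reactant end of the path and then a C6-N3 distance of 2.25 Å at the transition state.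

Bond orders and charges tell the same molecule's story in another way, and the bond orders are of Wiberg's kind, in the IAO basis and the charges are IAO charges, at B3LYP-D3(BJ)/def2-SVP. The atom that loses its partner, N3, comes first: the calculation has 0.26 e on N3 at the reactant end of the path and then 0.04 e on N3 at the transition state. Its neighbour has -0.30 e on C6 at the reactant end of the path and then -0.21 e on C6 at the transition state.

How far has each bond come at the top of the climb? The computed structure has a bond order of 0.18 for C6-N3 and a bond order of 0.20 for C4-C6. The bond order of C4-C7 at the transition state, 0.72, is larger than that of C6-N3, 0.18. The two bonds that shift in order have a bond order of 1.44 for C7-C6 at the transition state and a bond order of 2.97 for N3-N8.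

One more view comes from the vibration at the summit. C6-N3 makes up 57% of the stretching of the three forming and breaking bonds in the imaginary mode, and C4-C6 makes up 29% of the stretching of the three forming and breaking bonds in the imaginary mode. C4-C7 makes up 13% of the stretching of the three forming and breaking bonds in the imaginary mode.

Last come the progress figures. C6-N3 has made 87% of its change in bond order at the transition state, while C4-C7 has made 25% of its change in bond order. C4-C6 has made 20% of its change in bond order. At the transition state, C6-N3 is further along than C4-C7, and at the transition state, C4-C6 is less advanced than C6-N3. The three forming and breaking bonds have made 44% of their change in bond order on average at the transition state. The blind forecast that the transition state would be central holds: the transition state is central.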